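The groups on and next to the reacting atoms can be read off the reaction as drawn: `CC(=O)N(C)[C:2]1=[C:8](C)[CH2:1][C:4](=[O:7])[CH2:9]1>>CC(=O)N(C)[C:2]([C:8](C)=[CH2:1])=[CH2:9].[C-:4]#[O+:7]`. The step drawn here, read from left to right, is a cheletropic loss of carbon monoxide from a cyclic ketone to a diene. The reactant `CC(=O)N(C)[C:2]1=[C:8](C)[CH2:1][C:4](=[O:7])[CH2:9]1` is a five-membered cyclic ketone whose ring runs C2, C8, C1, C4, C9 and back to C2. C4 is the ketone carbon and carries O7. Its two ring neighbours, C1 and C9, are methylene carbons, each bearing two hydrogens and no other group. C2 and C8 are joined by the one carbon-carbon double bond of the ring, and each of them carries one substituent. On C8 sits a methyl group. On C2 sits a nitrogen, which bears a methyl group and an acetyl group. C1 is attached to the methyl-bearing C8, and C9 to the nitrogen-bearing C2, so one methylene carbon stands between the ketone carbon and the double bond on either side. The bonds to the nitrogen, to both methyl groups and within the acetyl group are the same on both sides of the arrow. Two bonds break, C1-C4 and C9-C4, and these are the two ring bonds of the ketone carbon. C4-O7, double in the ketone, rises to a triple bond, and the small product `[C-:4]#[O+:7]` is drawn with a formal negative charge on C4 and a formal positive charge on O7. In the other fragment, C1-C8 rises to a double bond, C2-C9 rises to a double bond, and C8-C2 drops to a single bond. The open-chain diene `[CH2:1]=[C:8](C)[C:2](=[CH2:9])N(C)C(C)=O` has C1 and C9 as its two terminal methylene carbons. In this class one molecule passes through the saddle point; level, geometries and harmonic frequencies: B3LYP-D3(BJ)/def2-SVP, gas phase; both barriers count from the reactant at its lowest located minimum. Added here is the change in zero-point energy, the energy that a molecule's vibrations keep even at absolute zero. 55.6 kcal/mol in electronic energy, 53.1 kcal/mol with zero-point energy: a correction of -2.5 kcal/mol. In the 383 reactions counted for this class the median correction is -2.5 kcal/mol, four in five from -2.8 kcal/mol to -2.3 kcal/mol. Among these reactions a correction of -2.5 kcal/mol brought the electronic barrier to the one with zero-point energy, within a margin of 0.3 kcal/mol, in at least four cases in five. Here: 55.6 kcal/mol less 2.5 kcal/mol leaves 53.1 kcal/mol, against 53.1 kcal/mol computed: 0.0 kcal/mol apart, inside the margin.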